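How high is the barrier to closing this ring? We put the step on the board: `O=C(c1c([c:5]c([nH]1)C(C)(C)C)N(C(Nc1cc(Cl)c(cc1)Cl)=O)C[CH:1]=[CH2:2])OC>>[nH]1c(c2[c:5]([C@H:1]([CH2:2])CN2C(Nc2ccc(c(Cl)c2)Cl)=O)c1C(C)(C)C)C(=O)OC`. Read left to right, the step is a five-membered ring closure by an aryl radical on an allyl group.

Let us read the left side. C5 is a carbon of the pyrrole ring that carries no hydrogen. One neighbour of C5 holds the tert-butyl group; the other holds the nitrogen that bears the allyl group and the urea carbonyl, whose second nitrogen carries the dichlorophenyl ring. The ester group stands on the next ring carbon along, beside the ring nitrogen. In the allyl group, C1 is the inner alkene carbon and C2 the terminal methylene. C1-C5 forms, and C2-C1 drops to a single bond. On the right side, C2 is a methylene carbon with the unpaired electron, and the new five-membered ring shares an edge with the pyrrole.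

We ask two things about the transition state. How long is the forming bond there? And does C2-C1 look like the double bond on the left or the single bond on the right? The saddle point shows C1-C5 at 2.29 Å at the saddle point, beside C2-C1 of length 1.35 Å in the transition structure. For comparison, the reactant has C2-C1 measuring 1.32 Å at the reactant end of the path. The product has a C1-C5 distance of 1.51 Å at the path's product end, beside C2-C1 of length 1.49 Å at the product end.

Now the energies. For these we take the setting: gas-phase free energy (298 K and 1 atm, low modes treated after Grimme), with barriers counted from the reactant-side minimum. The energies and coordinates were computed with OrbMol v2, a neural network potential. How high is the climb, then? In the calculation the step has a barrier that comes to 5.6 kcal/mol. And where does the step finish? The computed step has a reaction energy that comes to -30.8 kcal/mol from the first minimum to the last. The barrier rests on a single initial conformer. The potential approximates ωB97M-V/def2-TZVPD.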